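In `CC(C)O[C@H:9]([C:7]#[CH:3])[O:8][CH:5]=[CH2:4]>>CC(C)O[CH:9]=[C:7]=[CH:3][CH2:4][CH:5]=[O:8]` the bond C4-C3 forms and the bond O8-C9 breaks. That is the one new connection and the one lost connection between heavy atoms; the other four bonds that change keep their atoms and differ in order. The reactant is built around C9, a stereocentre as drawn, which holds one hydrogen, the isopropoxy oxygen, O8 and the alkyne carbon C7. C7 is triply bonded to the terminal carbon C3, which carries one hydrogen. O8 bears the vinyl group, with C5 attached to the oxygen and C4 as its methylene end.

Read along the connections, the reacting atoms make an open chain of six: C3, C7, C9, O8, C5, C4. The triple bond stands at one end of this chain, the double bond stands at the other, and O8-C9 is the middle link. C3 and C4 are the two chain ends, so the new bond joins the chain to itself, and at the saddle point the reacting atoms form a ring of six atoms.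

The remaining changes can be read off the product. C5-O8 rises to a double bond, and the ether oxygen has become the oxygen of an aldehyde group. C4-C5 drops to a single bond, and C4 is now a methylene group between C3 and C5. C9-C7 rises to a double bond. C7-C3 drops to a double bond. C7 is thus double-bonded to both neighbours, and C9, C7 and C3 form an allene with the isopropoxy group on C9.

How high is the saddle point of this rearrangement?

No structure was relaxed in a solvent: each number there rests on single points at the gas-phase geometries and is set against the gas phase; energies are electronic, at B3LYP-D3(BJ)/def2-SVP, the barrier counted from the minimum at the reactant end of the path; 0.5 kcal/mol or less counts as about the same.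

For this step the calculation finds a barrier of 23.1 kcal/mol in the gas phase.

The isopropoxy oxygen is attached to C9 and stands outside the six reacting atoms.

The conductor-like model lowers the barrier by 0.6 kcal/mol in acetonitrile and lowers it by 0.3 kcal/mol in toluene: the second counts as about the same as in the gas phase.

SMD lowers the barrier by 0.9 kcal/mol in acetonitrile and lowers it by 0.9 kcal/mol in toluene.

In the drawn product, C3 and C9 each still carry their one hydrogen.

The two continuum models part most for toluene: SMD gives a barrier 0.6 kcal/mol lower than the conductor-like model.

The charges are IAO charges.

The labelled atoms are, as drawn, C3 and C7 of the alkyne, C9 with its isopropoxy group, O8, and C5 and C4 of the vinyl group, and at them C4-C3 forms, O8-C9 breaks, C5-O8 gains double-bond character, C9-C7 gains double-bond character, C4-C5 drops to a single bond and C7-C3 drops to a double bond.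

At the transition state the labelled atoms bear 0.12 e more charge, signs aside, than at the reactant end of the path.

Of every 100 steps computed alike whose labelled atoms bear over 0.10 e more charge, signs aside, at the transition state, acetonitrile in the conductor-like model lowers the barrier in 64, leaves it about the same in 20 and raises it in 16: this step is one of the 64 with the lower barrier; in SMD acetonitrile lowers this step's barrier.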